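What could the forecaster see, and what could it not? It saw the structures, the bonds that change, the level and the medium. It saw no barrier, no length and no bond order. The drawing is where any reasoning has to start: `CCOC(=O)/[CH:6]=[CH:4]/[CH:5]=[CH:7]/COC[CH:3]=[CH2:2]>>CCOC(=O)[C@@H:6]1[CH2:2][C@@H:3]2COC[C@@H:7]2[CH:5]=[CH:4]1`.

As drawn, from left to right, this step is an intramolecular Diels-Alder reaction.

Reading the labels, C6 carries the ester group and is double-bonded to C4. C4 is joined to C5, and C5 is double-bonded to C7. From C7 a tether of a methylene, an oxygen and a methylene runs to C3, which is double-bonded to the terminal C2. Two bonds form, C7-C3 and C6-C2. The carbons C6, C4, C5, C7, C3 and C2 close a six-membered ring, while C7, the tether and C3 close a five-membered ring holding the oxygen. C5-C4 rises to a double bond, and C7-C5, C4-C6 and C3-C2 each drop to a single bond.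

What would have to be weighed to estimate the barrier? The forecaster reasoned that the ester group was the only activating substituent. It reasoned that the group stood on the diene and that the alkene was a plain terminal one, so the electronic driving force should be modest. The forecaster expected a barrier somewhat above a well-matched intermolecular case, and the tether and the flat diene should lower it again.

Would the two new bonds be equal? The forecaster expected them to be unequal, with C7-C3 the shorter and C6-C2 the longer. It reasoned that the tether would pull C7-C3 together and that C7 would be the more electron-poor and polarizable end. It expected C6-C2 to lag because the ester conjugation would resist pyramidalizing C6. And where would the saddle point lie on the path? The forecaster expected a central transition state with both bonds still long and the diene only partly distorted.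

Now the calculation. Does one saddle point carry both new bonds? The structure located has a single imaginary frequency of 478i cm-1. The path has a single stage. C7-C3 makes up 50% of the stretching of the two forming bonds in the imaginary mode, and C6-C2 makes up 50% of the stretching of the two forming bonds in the imaginary mode. This saddle point has the cis shape, with a cis ring fusion.

How long is each new bond there? The optimised structure has C7-C3 measuring 2.23 Å at the transition state. The forecast of 2.15 Å for C7-C3 is 0.08 Å shorter than the calculated value and counts as a hit. For the other new bond it has C6-C2 measuring 2.24 Å. The forecast of 2.45 Å for C6-C2 is 0.21 Å longer than the calculated value. What should those lengths be set against? The finished bonds appear as C7-C3 measuring 1.55 Å at the product end of the path and C6-C2 measuring 1.54 Å.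

A length is one measure, and a second one is needed. For that measure, charges are IAO charges and bond orders are Wiberg bond orders in the IAO basis, at B3LYP-D3(BJ)/def2-SVP. How far has each new bond come? The saddle point carries a bond order of 0.35 for C7-C3 at the transition state and a bond order of 0.36 for C6-C2. C7-C3 stands at 35% of its change in bond order, and C6-C2 stands at 36% of its change in bond order. C6-C2 and C7-C3 are about equally far along at the transition state, and along the path C6-C2 and C7-C3 change together. And the old skeleton? The three drawn double bonds show a bond order of 1.46 for C7-C5 at the transition state, a bond order of 1.43 for C4-C6 and a bond order of 1.51 for C3-C2. The drawn single bond of the diene shows a bond order of 1.42 for C5-C4. The two forming bonds have made 36% of their change in bond order on average. The blind forecast that the transition state would be central does not hold: the saddle point is early.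

What remains is the energy, and its terms have to be fixed beforehand: what follows is electronic energy with zero-point energy at ωB97M-V/def2-TZVP on geometries from B3LYP-D3(BJ)/def2-SVP in the gas phase wherever nothing else is named, with each barrier counted from the minimum at the reactant end of the path. Across the whole step the calculation has a -36.6 kcal/mol reaction energy in electronic energy with zero-point energy between the minima at the two ends of the path at ωB97M-V/def2-TZVP//B3LYP-D3(BJ)/def2-SVP in the gas phase.

Does a surrounding medium move the barrier? Going from the gas phase to the SMD (solvation model based on density) continuum model of toluene at B3LYP-D3(BJ)/def2-SVP, in electronic energy, moves the barrier, counted from the reactant at its lowest located minimum, by 0.8 kcal/mol, which counts as about the same. Going from the gas phase to the SMD (solvation model based on density) continuum model of acetonitrile at B3LYP-D3(BJ)/def2-SVP, in electronic energy, moves the barrier, counted from the reactant at its lowest located minimum, by 0.9 kcal/mol, which counts as about the same.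

And how much hangs on the functional? Keeping the structures of the saddle point and of the minima on both sides as B3LYP-D3(BJ)/def2-SVP gave them, the barrier in electronic energy with zero-point energy above the minimum at the reactant end of the path in the gas phase is 17.3 kcal/mol at B3LYP-D3(BJ)/def2-SVP, 21.6 kcal/mol at M06-2X/def2-TZVP, 14.7 kcal/mol at PBE0-D3(BJ)/def2-SVP, 16.3 kcal/mol at PBE0-D3(BJ)/def2-TZVP and 22.1 kcal/mol at ωB97M-V/def2-TZVP. The blind forecast of 23.0 kcal/mol for the barrier in electronic energy with zero-point energy above the minimum at the reactant end of the path at ωB97M-V/def2-TZVP//B3LYP-D3(BJ)/def2-SVP in the gas phase lies 0.9 kcal/mol over the calculated value and counts as a hit.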